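The forecaster was shown the structures, the bonds that change, the level of theory, the medium and the question asked. It was shown no number of the calculation. The reaction as drawn is `COC(=O)[N-:1][N+:8](C)=[CH2:5].C[C:9]#[C:3]CO>>COC(=O)[N:1]1[N:8](C)[CH2:5][C:9](C)=[C:3]1CO`. As drawn, from left to right, this step is a 1,3-dipolar cycloaddition of an azomethine imine to an alkyne. Partner A is `[CH2:5]=[N+:8](C)[N-:1]C(=O)OC`, which bears N1, C5 and N8, and partner B is `C[C:9]#[C:3]CO`, which bears C3 and C9. In partner A, N8 bears the formal positive charge and a methyl group, and it is doubly bonded to the methylene carbon C5 and singly bonded to N1. N1 bears the formal negative charge and the methyl ester group. In partner B, C9 carries a methyl group and C3 carries a hydroxymethyl group. Two bonds form, C5-C9 and N1-C3. In the product C5-N8 is drawn as a single bond and C9-C3 as a double bond. The product holds a five-membered ring with two adjacent nitrogens.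

The forecaster reasoned that the ester group would delocalize the negative charge and make N1 a poorer nucleophile. It therefore mistook the carbon end C5 for the more nucleophilic terminus, which in an azomethine imine is the end nitrogen N1, and concluded that C5 should lead the bonding. The forecaster argued that an alkyne with only weakly donating alkyl groups would give no strong push. It inferred that the barrier should be held up by the want of that push, and it committed to a figure for the climb. The forecaster pictured a linear, rigid alkyne meeting the dipole while both forming bonds were still stretched and the ring only partly shaped. It expected a central transition state, roughly midway along the path. It also guessed a distance for each forming bond, with the carbon-carbon bond expected to be the shorter of the two.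

The calculation locates a transition state with a single imaginary frequency of 389i cm-1. Of the stretching of the two forming bonds in the imaginary mode, C5-C9 makes up 79%. How long are the forming bonds at this saddle point? The optimised structure has a C5-C9 distance of 2.07 Å at the transition state. The forecast of 2.20 Å for C5-C9 came out 0.13 Å too long, which counts as a hit. The other forming bond shows an N1-C3 distance of 2.46 Å. The forecast of 2.50 Å for N1-C3 came out 0.04 Å too long, which counts as a hit. For comparison, the finished ring has a C5-C9 distance of 1.51 Å at the product end of the path and an N1-C3 distance of 1.43 Å.

Distances alone leave open how far the electrons have moved along the path. By bond order is meant the Wiberg bond order in the IAO basis, by charge the IAO charge, at B3LYP-D3(BJ)/def2-SVP. The two forming bonds show a bond order of 0.40 for C5-C9 at the transition state and a bond order of 0.20 for N1-C3. The two bonds already present in the partners show a bond order of 1.36 for C5-N8 and a bond order of 2.41 for C9-C3. Measured against the whole path, C5-C9 has made 39% of its change in bond order, and N1-C3 has made 19% of its change in bond order. The two forming bonds have made 29% of their change in bond order on average. The blind forecast that the transition state would be central does not hold: this is an early transition state.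

The frontier orbitals of the two partners come next. Partner A has the HOMO of partner A at -6.2 eV at B3LYP-D3(BJ)/def2-SVP, with the LUMO of partner A at -1.4 eV at B3LYP-D3(BJ)/def2-SVP. Partner B has the HOMO of partner B at -7.0 eV at B3LYP-D3(BJ)/def2-SVP, with the LUMO of partner B at 0.7 eV at B3LYP-D3(BJ)/def2-SVP. The gap from the HOMO of partner A to the LUMO of partner B at B3LYP-D3(BJ)/def2-SVP, 6.9 eV, is larger than the gap from the HOMO of partner B to the LUMO of partner A at B3LYP-D3(BJ)/def2-SVP, 5.5 eV.

What remains is the energy of the step. Unless the sentence names something else, read every energy as electronic energy at ωB97M-V/def2-TZVP on geometries from B3LYP-D3(BJ)/def2-SVP in the gas phase and every barrier as measured from the complex of the two partners. Across the whole step the calculation gives a -48.6 kcal/mol reaction energy between the minima at the two ends of the path, in electronic energy at ωB97M-V/def2-TZVP//B3LYP-D3(BJ)/def2-SVP in the gas phase. The climb to the saddle point comes out as an 18.2 kcal/mol barrier above the complex of the two partners, in electronic energy at ωB97M-V/def2-TZVP//B3LYP-D3(BJ)/def2-SVP in the gas phase. The blind forecast of 23.0 kcal/mol for the barrier in electronic energy above the complex of the two partners at ωB97M-V/def2-TZVP//B3LYP-D3(BJ)/def2-SVP in the gas phase came out 4.8 kcal/mol too high.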